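The forecaster thought of the empty orbital on boron on seeing `FC(F)(F)c1ccc([C:6]#[CH:3])cc1.Cl[B:8](Cl)[Cl:7]>>FC(F)(F)c1ccc(/[C:6](=[CH:3]/[B:8](Cl)Cl)[Cl:7])cc1`. The step drawn here, read from left to right, is a haloboration of an alkyne, boron and the halogen adding to one side over four centres. Partner A is `[CH:3]#[C:6]c1ccc(C(F)(F)F)cc1`, which bears C3 and C6, and partner B is `Cl[B:8](Cl)[Cl:7]`, which bears Cl7 and B8.

The drawing can be read before anything is worked out. C3 is the end of the alkyne and carries its one hydrogen, and C6 is the alkyne carbon joined to the ring. The trifluoromethyl group stands on the ring, para to the alkyne. Two bonds form, C3-B8 and C6-Cl7, and one breaks, B8-Cl7. The triple bond between C3 and C6 is a double bond in the product as drawn. In the product C3 carries boron and keeps its hydrogen, while C6 carries Cl7 and the ring. Boron keeps its two other chlorines, and neither the ring nor the trifluoromethyl group changes in the drawing. The action therefore sits on four atoms: C3, C6, Cl7 and B8.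

The forecaster reasoned that boron would be the driving partner. It reasoned that boron would go for C3 because positive charge would then collect on C6 next to the ring. The forecaster reasoned that Cl7 would shift over to C6 as that charge arrived. The forecaster argued that the trifluoromethyl group would pull electron density out of the ring and the triple bond. That should make the alkyne a poorer nucleophile toward boron. It should also give C6 less help with its positive charge, and the barrier should come out noticeably higher than with a plain ring. The forecaster assumed that the complex of the two partners would be only weakly bound. The forecaster expected C3-B8 to be well formed at the transition state because boron attack would lead the whole event. B8-Cl7 should be stretched clearly past its normal length and still be unbroken. The forecaster pictured a transition state about midway along the path. It should look neither early nor late.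

With that laid out, the structure at the top of the climb comes first. The calculation locates a transition state with a single imaginary frequency of 243i cm-1. Between boron and C3 the optimised structure has a C3-B8 distance of 1.63 Å at the transition state. The forecast of 1.85 Å for C3-B8 was 0.22 Å too long. That pair of atoms ends with a C3-B8 distance of 1.54 Å at the product end of the path. Boron and Cl7 begin with a B8-Cl7 distance of 1.75 Å at the reactant end of the path and stand at a B8-Cl7 distance of 1.99 Å at the transition state. The forecast of 2.15 Å for B8-Cl7 was 0.16 Å too long. The contact between C6 and Cl7 shows a C6-Cl7 distance of 2.42 Å, and next comes a C6-Cl7 distance of 1.75 Å at the product end of the path.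

Now for how the atoms move as the structure crosses the top. C6-Cl7 makes up 81% of the stretching of the three forming and breaking bonds in the imaginary mode, B8-Cl7 makes up 16% of the stretching of the three forming and breaking bonds in the imaginary mode, and C3-B8 makes up 3% of the stretching of the three forming and breaking bonds in the imaginary mode.

Next comes the price of getting there, which is what a chemist planning the reaction wants to see. Barriers are counted from the complex of the two partners; unless something else is named they are given in electronic energy, in the gas phase, at ωB97M-V/def2-TZVP//B3LYP-D3(BJ)/def2-SVP. Both partners have to change shape to reach this structure. The electronic distortion energy of partner B at B3LYP-D3(BJ)/def2-SVP in the gas phase, 34.0 kcal/mol, is larger than that of partner A, 21.8 kcal/mol. Against that price stands an electronic interaction energy of -46.6 kcal/mol between the two distorted partners at the transition state at B3LYP-D3(BJ)/def2-SVP in the gas phase. The 21.8 kcal/mol of electronic energy to distort partner A, the 34.0 kcal/mol of electronic energy to distort partner B and the electronic interaction energy of -46.6 kcal/mol between them add up to the barrier of 9.2 kcal/mol in electronic energy above the separated molecules at B3LYP-D3(BJ)/def2-SVP in the gas phase. For the step as drawn, the figure to hold on to is an 18.9 kcal/mol barrier in electronic energy above the complex of the two partners at ωB97M-V/def2-TZVP//B3LYP-D3(BJ)/def2-SVP in the gas phase. The blind forecast of 22.0 kcal/mol for the barrier in electronic energy above the complex of the two partners at ωB97M-V/def2-TZVP//B3LYP-D3(BJ)/def2-SVP in the gas phase was 3.1 kcal/mol too high. The step as a whole comes with a reaction energy of -12.4 kcal/mol in electronic energy between the minima at the two ends of the path at ωB97M-V/def2-TZVP//B3LYP-D3(BJ)/def2-SVP in the gas phase.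

That leaves the look of the transition state. For the bonds, by bond order is meant the Wiberg bond order in the IAO basis, by charge the IAO charge, at B3LYP-D3(BJ)/def2-SVP. The three bonds on the drawing stand with a C3-B8 bond order of 0.80 at the transition state, a C6-Cl7 bond order of 0.29 and a B8-Cl7 bond order of 0.74. Between C3 and C6 the calculation has a C3-C6 bond order of 2.05. How far has each bond gone on its way from one end of the path to the other? C3-B8 has made 74% of its change in bond order. C6-Cl7 has made 28% of its change in bond order, and B8-Cl7 has made 40% of its change in bond order. At the transition state, C6-Cl7 is less advanced than C3-B8, and at the transition state, B8-Cl7 is less advanced than C3-B8. On average the three forming and breaking bonds stand at 47% of their change in bond order at the transition state. The blind forecast that the transition state would be central holds: the saddle point is central.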